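Study notes, one step to keep: `Fc1ccc([C@@:9]23O[C@@H:2]([CH:6]=[CH:5]2)[C:1](C(F)(F)F)=[C:8]3C(F)(F)F)cc1>>Fc1ccc(-[c:9]2o[cH:2][c:1](C(F)(F)F)[c:8]2C(F)(F)F)cc1.[CH:5]#[CH:6]`.

The forecaster reasoned that the five-membered ring with the oxygen in it would become a furan, and it pictured that gain as the driving force. It reasoned that the alkyne would be a poor fragment to expel. The forecaster argued that the two trifluoromethyl groups on C1 and C8 would drain electron density from the forming furan ring and keep the barrier up. It guessed a barrier height from these points alone.

The two bridge bonds were expected to differ. The forecaster reasoned that the fluoroaryl group on C9 could delocalize any partial radical or cationic character there, with only a hydrogen on C2. So C9-C5 should be the longer bond at the transition state, and C2-C6 should stay the shorter. The forecaster judged that both bonds would have to stretch a good deal before the alkyne could leave, and that the step would be close to thermoneutral. The transition state should then be central.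

The step drawn here, read from left to right, is a retro-Diels-Alder loss of an alkyne from a 7-oxanorbornadiene to a furan.

Now the drawing, slowly. Oxygen bridges C9 and C2. C5 and C6 make up one two-carbon bridge, joined by a double bond, and C8 and C1 make up the other, also joined by a double bond. Two bonds break, C9-C5 and C2-C6, and the C5 and C6 pair leaves as the alkyne. In the furan as usually drawn, C8-C1 drops to a single bond, while C9-C8 and C1-C2 rise to double bonds; in the departing pair, C5-C6 rises to a triple bond.

Start with the geometry. The optimised reactant has C9-C5 measuring 1.55 Å at the reactant end of the path and C2-C6 measuring 1.55 Å. Along the path the bonds change in one stage, and the saddle point carries a single imaginary frequency of 570i cm-1. The transition state has C9-C5 measuring 2.20 Å at the transition state, and the forecast of 2.32 Å for C9-C5 came out 0.12 Å too long, which counts as a hit. The other breaking bond comes in with C2-C6 measuring 2.06 Å. The forecast of 2.12 Å for C2-C6 came out 0.06 Å too long, which counts as a hit. Of the stretching of the two breaking bonds in the imaginary mode, C9-C5 makes up 42%.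

How far have the bonds come by that point? For this question, charges are IAO charges and bond orders are Wiberg bond orders in the IAO basis, at B3LYP-D3(BJ)/def2-SVP. The saddle point shows a bond order of 0.36 for C9-C5 at the transition state and a bond order of 0.44 for C2-C6. Around the ring it shows a bond order of 1.24 for C9-C8, a bond order of 1.25 for C1-C2 and a bond order of 1.48 for C8-C1. The departing pair has a bond order of 2.47 for C6-C5. Worth writing down for the two carbons of that pair: the reactant has -0.15 e on C6 at the reactant end of the path and -0.15 e on C5. The saddle point has -0.20 e on C6 at the transition state and -0.20 e on C5. Back to the breaking bonds: C9-C5 has covered 63% of the way to its product bond order, and C2-C6 has covered 55% of the way to its product bond order. The two breaking bonds have made 59% of their change in bond order on average. On the position of the saddle point along the path, the blind forecast that the transition state would be central holds: the transition state is central.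

Last, the energies. Convention for my later self: what follows is free energy (low modes after Grimme, 1 atm) at ωB97X-D/def2-TZVP on geometries from B3LYP-D3(BJ)/def2-SVP in the gas phase wherever nothing else is named, with each barrier counted from the minimum at the reactant end of the path. Between the two ends of the path the calculation has a 3.7 kcal/mol reaction energy in free energy (low modes after Grimme, 1 atm) between the minima at the two ends of the path at ωB97X-D/def2-TZVP//B3LYP-D3(BJ)/def2-SVP in the gas phase. At this level and between these minima, the step lies uphill of the forecaster's guess that it would be close to thermoneutral. Then the climb itself, level by level. With the saddle point and the minima on both sides kept as optimised at B3LYP-D3(BJ)/def2-SVP, the barrier in free energy (low modes after Grimme, 1 atm) above the minimum at the reactant end of the path in the gas phase comes to 30.8 kcal/mol at B3LYP-D3(BJ)/def2-SVP, 31.9 kcal/mol at B3LYP/6-31G(d), 32.2 kcal/mol at M06-2X/def2-TZVP, 38.0 kcal/mol at ωB97X-D/def2-SVP and 37.2 kcal/mol at ωB97X-D/def2-TZVP. The blind forecast of 33.0 kcal/mol for the barrier in free energy (low modes after Grimme, 1 atm) above the minimum at the reactant end of the path at ωB97X-D/def2-TZVP//B3LYP-D3(BJ)/def2-SVP in the gas phase came out 4.2 kcal/mol too low.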